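Let us begin with what the forecaster could see, and what it could not. It saw the two drawn structures, the list of bonds that change, the shape of the saddle point, and the method. It saw no computed number at all. You are in the same position for the next few minutes, so look with me.

The reactant is `Cc1ccc(/[CH:9]=[CH:3]/[CH2:6][O:2][CH:5]=[CH2:8])cc1` and the product is `Cc1ccc([C@@H:9]([CH2:8][CH:5]=[O:2])[CH:3]=[CH2:6])cc1`. What has to happen? O2-C6 breaks, and C8-C9 forms. Along the chain between them the drawn double bonds shift. C5-O2 rises to a double bond, and C6-C3 rises to a double bond. C8-C5 drops to a single bond, and C3-C9 drops to a single bond. The reacting atoms form a ring of six atoms at the transition state, and its shape is a boat. Note also where the tolyl ring sits: on C9, the carbon that receives the new bond.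

How did the forecaster reason from there? The forecaster reasoned that the parent rearrangement of this type through a chair gives a reference barrier. It expected the aryl group on C9 to bring that reference down, because C9 should take on radical or cationic character that the aryl group could stabilise. It expected the boat shape to push the barrier up again by the greater amount. For the geometry, the forecaster pictured a somewhat dissociative saddle point, in which the breaking carbon-oxygen bond would be stretched and the forming carbon-carbon bond would still be long. It thought that the boat shape and the benzylic carbon should both lengthen these two distances further. The forecaster judged that the saddle point would lie midway between reactant and product.

Now to the calculation, one item at a time. Where does the new bond stand? The optimised saddle point has C8-C9 measuring 2.48 Å at the transition state, against C8-C9 measuring 1.55 Å at the product end of the path. The blind forecast of 2.30 Å for C8-C9 at the transition state was 0.18 Å too short.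

And the bond that is given up? The path starts with O2-C6 measuring 1.42 Å at the reactant end of the path, and at the top you find O2-C6 measuring 2.07 Å at the transition state. On this second distance, the forecast of 2.05 Å for O2-C6 was 0.02 Å too short, which counts as a hit.

Lengths are one way to ask how far a bond has come; bond orders are another. A word on definitions: the bond orders are of Wiberg's kind, in the IAO basis and the charges are IAO charges, at B3LYP-D3(BJ)/def2-SVP. In these terms, C8-C9 stands at 27% of its change in bond order at the transition state, while O2-C6 stands at 66% of its change in bond order. What does that give for the pair? On average the two forming and breaking bonds stand at 47% of their change in bond order. As for the place of the saddle point on the path, the blind forecast that the transition state would be central holds: the saddle point is central.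

That leaves the height. Before any energy, the convention: barriers are counted from the reactant at its lowest located minimum; unless something else is named they are given in free energy (low modes after Grimme, 1 M), in the gas phase, at ωB97M-V/def2-TZVP//B3LYP-D3(BJ)/def2-SVP. The climb from the ether to the boat comes out as a 36.3 kcal/mol barrier in free energy (low modes after Grimme, 1 M) above the reactant at its lowest located minimum at ωB97M-V/def2-TZVP//B3LYP-D3(BJ)/def2-SVP in the gas phase. The blind forecast of 33.0 kcal/mol for the barrier in free energy (low modes after Grimme, 1 M) above the reactant at its lowest located minimum at ωB97M-V/def2-TZVP//B3LYP-D3(BJ)/def2-SVP in the gas phase was 3.3 kcal/mol too low.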